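A forecaster working blind on this step would have the structures, the bonds that change, the level and the medium, and would have no number from the calculation to lean on. The structures come first, as that reader would meet them. The reaction as drawn is `F/[CH:3]=[CH:8]/[CH:2]=[CH:6]/CCC[CH:5]=[CH2:9]>>F[C@H:3]1[CH2:9][C@H:5]2CCC[C@H:6]2[CH:2]=[CH:8]1`.

As drawn, from left to right, this step is an intramolecular Diels-Alder reaction.

The fluorine stands on C3, at one end of the four-carbon chain C3, C8, C2, C6. The other end of that chain, C6, carries a tether of three methylene groups running to C5, and C5 is doubly bonded to the terminal carbon C9. Two bonds form, C6-C5 and C3-C9. In the drawing, C2-C8 rises to a double bond, while C6-C2, C8-C3 and C5-C9 each drop to a single bond. The product holds a five-membered ring fused to a six-membered ring.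

The forecaster judged that neither partner had a strong activating group and that the fluorine on C3 was a weak perturbation. The barrier should then be that of an unactivated diene and a simple alkene, somewhat relieved by the tether. The forecaster argued that a tethered reaction should pay less in entropy than a bimolecular one, but freezing the flexible tether should still cost free energy. The forecaster inferred a figure for the barrier from these considerations. For the geometry, the forecaster reasoned that C6-C5 should close a small ring between two carbons already held close in space, so that bond should be the more advanced. C3-C9 should lag, joining the fluorinated end to the free methylene. The forecaster concluded that the transition state would be central between reactant and product.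

The first question for the calculation is the height of the barrier. Unless something else is named, barriers are counted from the reactant at its lowest located minimum and given in free energy (harmonic, 1 atm), in the gas phase, at ωB97M-V/def2-TZVP//B3LYP-D3(BJ)/def2-SVP. A check on the medium comes next. At B3LYP-D3(BJ)/def2-SVP, in electronic energy, the SMD (solvation model based on density) continuum model of acetonitrile in place of the gas phase moves the barrier, counted from the reactant at its lowest located minimum, by 0.0 kcal/mol: the two values count as about the same. Likewise, at B3LYP-D3(BJ)/def2-SVP, in electronic energy, the SMD (solvation model based on density) continuum model of toluene in place of the gas phase moves the barrier, counted from the reactant at its lowest located minimum, by 0.1 kcal/mol: the two values count as about the same. The height itself comes from five methods on one set of structures. With the saddle point and the minima on both sides kept as optimised at B3LYP-D3(BJ)/def2-SVP, the barrier in free energy (harmonic, 1 atm) above the reactant at its lowest located minimum in the gas phase comes to 25.7 kcal/mol at B3LYP-D3(BJ)/def2-SVP, 31.8 kcal/mol at B3LYP/6-31G(d), 25.5 kcal/mol at B3LYP-D3(BJ)/6-31G(d), 32.2 kcal/mol at ωB97X-D/def2-TZVP and 30.8 kcal/mol at ωB97M-V/def2-TZVP. The blind forecast of 30.0 kcal/mol for the barrier in free energy (harmonic, 1 atm) above the reactant at its lowest located minimum at ωB97M-V/def2-TZVP//B3LYP-D3(BJ)/def2-SVP in the gas phase lies 0.8 kcal/mol under the calculated value and counts as a hit. The step as a whole carries a reaction energy of -31.7 kcal/mol at ωB97M-V/def2-TZVP//B3LYP-D3(BJ)/def2-SVP in the gas phase, in free energy (harmonic, 1 atm), between the reactant and the product, each at its lowest located minimum.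

The saddle point has a single imaginary frequency of 504i cm-1, and along the path the bonds change in one stage. Its geometry shows C6-C5 measuring 2.33 Å at the transition state. On that distance, the forecast of 2.15 Å for C6-C5 is 0.18 Å shorter than the calculated value. The other forming bond appears with C3-C9 measuring 2.16 Å. The forecast of 2.30 Å for C3-C9 is 0.14 Å longer than the calculated value and counts as a hit. For comparison, the finished bonds show C6-C5 measuring 1.56 Å at the product end of the path and C3-C9 measuring 1.52 Å. Of the stretching of the two forming bonds in the imaginary mode, C6-C5 makes up 43%, and of the stretching of the two forming bonds in the imaginary mode, C3-C9 makes up 57%.

The electronic side of the same structure remains. Bond orders are Wiberg bond orders in the IAO basis and charges are IAO charges, at B3LYP-D3(BJ)/def2-SVP. The forming bonds stand at C6-C5 with a bond order of 0.31 at the transition state and C3-C9 with a bond order of 0.39. Within the four-carbon chain the saddle point has C2-C8 with a bond order of 1.38, C6-C2 with a bond order of 1.50 and C8-C3 with a bond order of 1.43. The vinyl end has C5-C9 with a bond order of 1.52. That leaves the position of the saddle point along the path. C6-C5 has made 32% of its change in bond order, and C3-C9 has made 39% of its change in bond order. The forecast that C6-C5 would be the more advanced bond does not hold: C3-C9 is ahead. The two forming bonds have made 35% of their change in bond order on average. The blind forecast that the transition state would be central does not hold: this is an early transition state.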